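`CCC/[CH:3]=[S+:4]/[O-:9].CC(=O)[C:7]#[CH:5]`

Student: What goes on when this sulfine meets this alkyne, and how high is the way through?

Tutor: Start with the ring of five atoms in which the bonds change: C3, S4 and O9 come from the sulfine, C5 and C7 from the alkyne. Here is the reaction as drawn, with those labels on the atoms: `CCC/[CH:3]=[S+:4]/[O-:9].CC(=O)[C:7]#[CH:5]>>CCC[C@@H:3]1[S:4][O:9][CH:5]=[C:7]1C(C)=O`. As drawn, from left to right, this step is a 1,3-dipolar cycloaddition of a sulfine (a thiocarbonyl oxide) to an alkyne.

Read the left side slowly. In the sulfine, C3 carries the propyl chain and one hydrogen and is double-bonded to S4. S4 bears a formal positive charge, and O9, bonded to S4, bears a formal negative one. In the alkyne, C5 is the end carbon with its hydrogen, and C7 carries the acetyl group. So C3 and O9 are the two ends of a three-atom unit, and C7 and C5 are the two ends of a triple bond.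

Now the right side. Two bonds form: C3-C7 and O9-C5 close the ring. C3-S4 drops to a single bond. C7-C5, a triple bond on the left, is a double bond on the right, and the formal charges on S4 and O9 are gone. The propyl chain stays on C3 and the acetyl group stays on C7.

Two things are open. Where on the path does the transition state lie, and how high is it? And do C3-C7 and O9-C5 change together or one after the other? Let us walk from the reactant end toward the product end and find out.

Before we walk, a word on the numbers. Barriers are counted from the complex of the two partners; unless something else is named they are given in electronic energy, in the gas phase, at B3LYP-D3(BJ)/def2-SVP. Also, by bond order is meant the Wiberg bond order in the IAO basis, by charge the IAO charge.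

The atoms to look at are the two pairs, C3 with C7 and O9 with C5. At 2% of the stretch of the path in which the bonds change the electronic energy at B3LYP-D3(BJ)/def2-SVP in the gas phase is 6.1 kcal/mol above the complex of the two partners, with C3-C7 at 2.75 Å (bond order 0.04), O9-C5 at 2.38 Å (0.10).

Next, look for the top of the climb. The transition state lies at 30% of the stretch of the path in which the bonds change. Judged by how far the bond changes have come, the transition state is early. The saddle point carries a 14.5 kcal/mol barrier in electronic energy above the complex of the two partners at B3LYP-D3(BJ)/def2-SVP in the gas phase. Beside it stands a 21.8 kcal/mol barrier in electronic energy above the complex of the two partners at ωB97M-V/def2-TZVP//B3LYP-D3(BJ)/def2-SVP in the gas phase.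

Now the second question, the one about the two new bonds. Along the path the bonds change in one stage. Each bond has its own mark on that stretch. C3-C7 is half changed at 45% of the stretch of the path in which the bonds change, and O9-C5 is half changed at 37% of that stretch.

Past the top, look at the same two pairs once more, with the energy in view as well. At 51% of the stretch of the path in which the bonds change the electronic energy at B3LYP-D3(BJ)/def2-SVP in the gas phase is 0.9 kcal/mol below the complex of the two partners, with C3-C7 at 2.16 Å (bond order 0.60), O9-C5 at 1.53 Å (0.88). At 51% of that stretch the path is not yet at its end: the energy there lies 62.0 kcal/mol above the minimum at the product end of the path. The step has a reaction energy in electronic energy between the minima at the two ends of the path at B3LYP-D3(BJ)/def2-SVP in the gas phase that comes to -62.9 kcal/mol. Oxidised sulfur needs a larger basis than def2-SVP. On the same geometries the more reliable ωB97M-V/def2-TZVP gives this step a reaction energy of -52.4 kcal/mol.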